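`C/[C:9](=[N:8]\c1ccccc1)[N-:3][N+:1]#[C:7]C1OCCO1`

The bond we have to make is C7-N8, and here is the board: `C/[C:9](=[N:8]\c1ccccc1)[N-:3][N+:1]#[C:7]C1OCCO1>>C[c:9]1[n:8](-c2ccccc2)[c:7](C2OCCO2)[n:1][n:3]1`. As for bonds to break, the drawing has none: every bond of the reactant still joins the same two atoms in the product. We read the reactant along its chain. C7 carries the ring with two oxygens and stands in a triple bond to N1. N1 has the formal plus charge and is joined to N3, which has the formal minus charge. N3 is joined to C9, C9 carries a methyl group and a double bond to N8, and N8 carries the phenyl group. So C7 and N8 are the two ends of the chain, and joining them closes a ring.

The product as drawn has a five-membered ring of three nitrogens and two carbons, and it carries no formal charge. In that ring, C7 keeps the ring with two oxygens, C9 keeps its methyl group and N8 its phenyl group. As drawn, from left to right, this step is a ring closure of an N-imidoyl nitrile imine to a 4H-1,2,4-triazole.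

Beside C7-N8 we want N3-C9, C7-N1 and C9-N8 on the board as well, and we keep our eyes on those atoms as we go. We fix our terms now: energies are given in electronic energy at B3LYP-D3(BJ)/def2-SVP in the gas phase and a barrier is counted from the minimum at the reactant end of the path, unless something else is named. By bond order is meant the Wiberg bond order in the IAO basis, by charge the IAO charge.

Now we walk the path from the reactant end. Where does the transition state lie? The transition state is reached at 13% of the stretch of the path in which the bonds change. How far has C7-N8 come at that saddle point? At the transition state the forming bond stands at 10% of its change in bond order; under 40% counts as early and over 60% as late, so it is early; the per cent of the stretch measures something else, the place on the way. The atoms to look at here are C7 and N8. 13% of the way along the stretch of the path in which the bonds change, the electronic energy at B3LYP-D3(BJ)/def2-SVP in the gas phase lies 4.8 kcal/mol above the minimum at the reactant end of the path; C7-N8 measures 2.48 Å (bond order 0.17).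

How high is that barrier? The calculation gives a barrier that comes to 4.8 kcal/mol above the minimum at the reactant end of the path, in electronic energy at B3LYP-D3(BJ)/def2-SVP in the gas phase. Beside it we set a barrier that comes to 3.7 kcal/mol above the minimum at the reactant end of the path, in electronic energy at ωB97M-V/def2-TZVP//B3LYP-D3(BJ)/def2-SVP in the gas phase. The path runs in two stages through a single transition state, with no minimum between them.

Where on the path does C7-N8 reach the middle of its change? C7-N8 is half changed at 55% of the stretch of the path in which the bonds change. We stay with C7 and N8 and read the pair once more. 97% of the way along the stretch of the path in which the bonds change, the electronic energy at B3LYP-D3(BJ)/def2-SVP in the gas phase lies 34.6 kcal/mol below the minimum at the reactant end of the path; C7-N8 measures 1.48 Å (bond order 1.10). From the point at 97% of that stretch the energy has 21.1 kcal/mol yet to fall to the minimum at the product end of the path. For the step as a whole we have a reaction energy that comes to -55.7 kcal/mol between the minima at the two ends of the path, in electronic energy at B3LYP-D3(BJ)/def2-SVP in the gas phase. On the same geometries the more reliable ωB97M-V/def2-TZVP gives this step a reaction energy of -63.4 kcal/mol.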